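`Brc1ccc([C:5]#[N+:4][S-:6])cc1.C[C:1]#[C:7]Br`

The bonds to be made are C5-C1 and S6-C7, and the two bonds to be changed in order are C5-N4 and C1-C7: `Brc1ccc([C:5]#[N+:4][S-:6])cc1.C[C:1]#[C:7]Br>>C[c:1]1[c:5](-c2ccc(Br)cc2)[n:4][s:6][c:7]1Br`. The step drawn here, read from left to right, is a 1,3-dipolar cycloaddition of a nitrile sulfide to an alkyne.

What is the first partner? It is `Brc1ccc([C:5]#[N+:4][S-:6])cc1`, the nitrile sulfide. C5 is triply bonded to N4, and N4 is singly bonded to S6. As drawn, N4 carries a formal positive charge and S6 a formal negative charge, and S6 has no other neighbour. C5 bears a para-bromophenyl group, a six-membered carbon ring with its bromine opposite the point of attachment.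

What is the second partner? It is `C[C:1]#[C:7]Br`, an alkyne with its triple bond between C1 and C7. C1 bears a methyl group and C7 bears a bromine atom, so the two ends of the alkyne differ.

Which end meets which? C5 and S6 are the two outer atoms of the chain C5, N4, S6. As drawn, C1, the carbon with the methyl group, bonds to C5, and C7, the carbon with the bromine, bonds to S6.

Does anything leave? Every atom of both reactants is present in the product. C5-N4 and C1-C7, each drawn triple on the left, both stand on the right as bonds of the new ring.

What is new in the product? `C[c:1]1[c:5](-c2ccc(Br)cc2)[n:4][s:6][c:7]1Br` has a five-membered ring of C1, C5, N4, S6 and C7, with nitrogen and sulfur as neighbours. In it C5 bears the bromophenyl group, C1 the methyl group and C7 the bromine, and N4 and S6 carry no formal charge.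

Electronic energies in the gas phase, barriers from the separated molecules; both levels on geometries from B3LYP-D3(BJ)/def2-SVP.

The barrier of this step: 16.9 kcal/mol at M06-2X/def2-TZVP; 14.5 kcal/mol at ωB97M-V/def2-TZVP; the move, -2.4 kcal/mol.

In its class, 322 steps computed alike, the same change comes to -1.8 kcal/mol in the median and to between -2.5 kcal/mol and -1.2 kcal/mol in eight of ten: this step lies inside that span.

The barrier at M06-2X/def2-TZVP with the class's median added came within 0.7 kcal/mol of the barrier at ωB97M-V/def2-TZVP in eight of ten or more of these steps: allow for as much on a next step of the class.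

For this step too the sum came within the allowance: 15.1 kcal/mol, 0.6 kcal/mol from its barrier at ωB97M-V/def2-TZVP; without the median added the miss is 2.4 kcal/mol; this step is one of the 322 steps counted.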